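Which groups sit on the reacting atoms of `CC[C:9](=[O:5])/[C:1](CC#N)=[C:4](/C)[O:7][C:2](C)=O>>CC/[C:9]([O:5][C:2](C)=O)=[C:1](\CC#N)[C:4](C)=[O:7]`? C9 is a carbonyl carbon: it bears an ethyl group and is double-bonded to O5. Next to it stands C1, which bears a cyanomethyl group and is double-bonded to C4. C4 bears a methyl group and O7, and O7 carries an acetyl group through its bond to C2. C2 bears a methyl group and a carbonyl oxygen of its own, and that oxygen has no label.

What links the two labelled oxygens? Reading along the chain from O5 gives C9, C1, C4 and then O7, so the carbonyl oxygen and the oxygen that holds the acetyl group are joined through three carbons. C2 is bonded to O7 alone among these atoms.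

What has changed across the arrow? In `CC/[C:9]([O:5][C:2](C)=O)=[C:1](\CC#N)[C:4](C)=[O:7]` the acetyl group stands on O5, and O7 has become a carbonyl oxygen on C4. O5-C2 forms and O7-C2 breaks. The ethyl, cyanomethyl and methyl groups stay on their carbons, and the cyano group keeps all its bonds as drawn.

What happens to the bonds of the chain? C9-C1 rises to a double bond and C1-C4 drops to a single bond, so the carbon-carbon double bond now stands on the other side of C1. O5-C9 drops to a single bond and C4-O7 rises to a double bond, so the carbonyl group now stands at C4 in place of C9. The product is thus built like the reactant with the two ends swapped: the end with the ethyl group holds the acetyl group, and the end with the methyl group holds the carbonyl group.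

How high is the barrier of this shift? Each number in a solvent rests on single points at the gas-phase geometries, in electronic energy at B3LYP-D3(BJ)/def2-SVP, and is set against the gas phase; the barrier is counted from the minimum at the reactant end of the path; up to 0.5 kcal/mol counts as about the same. The calculation gives this shift a barrier of 11.3 kcal/mol in the gas phase. The conductor-like model raises the barrier by 0.3 kcal/mol in acetonitrile and raises it by 0.2 kcal/mol in toluene: both count as about the same as in the gas phase. SMD lowers the barrier by 0.1 kcal/mol in acetonitrile and lowers it by 0.2 kcal/mol in toluene: both count as about the same as in the gas phase. The conductor-like model and SMD lie within 0.5 kcal/mol of each other in the barrier, for each solvent.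

Charges are IAO charges. The labelled atoms are C2, the carbonyl carbon of the acetyl group; O5 and O7, the oxygens at the two ends; and C9, C1 and C4, the carbons of the chain between them, where O5-C2 forms, O7-C2 breaks, C9-C1 rises to a double bond, C4-O7 rises to a double bond, O5-C9 drops to a single bond and C1-C4 drops to a single bond. Signs aside, the labelled atoms bear 0.13 e more charge at the transition state than at the reactant end of the path. In every 100 steps computed alike whose labelled atoms bear over 0.10 e more charge, signs aside, at the transition state, acetonitrile in the conductor-like model lowers the barrier in 62, raises it in 17 and leaves it about the same in 21: this step belongs to the 21 with about the same barrier; in SMD acetonitrile leaves this step's barrier about the same.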